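Exam question: what happens in the step `CO[C:7]1=[N:4][C@H:2](c2cccc([N+](=O)[O-])c2)[CH2:6]1>>CO[C:7](/[N:4]=[CH:2]/c1cccc([N+](=O)[O-])c1)=[CH2:6]`, and how high is its barrier?

The bond to be broken is C6-C2, and no bond forms. C6-C7 rises to a double bond, N4-C2 rises to a double bond, and C7-N4 drops to a single bond.

Now the answer from the structures. In the reactant, C7, N4, C2 and C6 make a four-membered ring, and C7-N4 is the one double bond drawn in that ring. C7 bears a methoxy group. C2 bears a hydrogen and an aryl ring, and that ring carries a nitro group meta to the carbon bonded to C2. C6 is a methylene group that joins C2 to C7. C2 is the one stereocentre as drawn.

All four bonds of the ring change: one breaks and three change their order. In the product the ring is gone, and the same four atoms form an open chain running C6, C7, N4, C2, with a double bond at each end of the chain. C6 is now a terminal methylene group, C7 still bears the methoxy group, and N4 links C7 to C2. C2 still bears its hydrogen and the aryl ring, but it is no longer a stereocentre. As drawn, the aryl ring and C7 stand trans across N4-C2.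

No hydrogen moves: C6 has two in both structures, and C2 has one in both. The methoxy group and the nitro group keep all their bonds. Reactant and product are isomers, with one molecule on each side of the arrow. What remains to be asked is how high the saddle point between them stands.

No structure was relaxed in a solvent: each number there rests on single points at the gas-phase geometries and is set against the gas phase; energies are electronic, at B3LYP-D3(BJ)/def2-SVP, the barrier counted from the minimum at the reactant end of the path; 0.5 kcal/mol or less counts as about the same.

For this ring opening the calculation finds a barrier of 29.5 kcal/mol in the gas phase.

In the conductor-like model acetonitrile raises the barrier by 0.7 kcal/mol and toluene raises it by 0.4 kcal/mol: the second counts as about the same as in the gas phase.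

In SMD acetonitrile raises the barrier by 1.5 kcal/mol and toluene raises it by 1.1 kcal/mol.

For acetonitrile SMD leaves the barrier 0.8 kcal/mol above the conductor-like model's, the larger of the two gaps between the models.

Charges are IAO charges.

The labelled atoms are C2, the ring carbon bearing the aryl group, C6, the ring methylene carbon, C7, the ring carbon bearing the methoxy group, and N4, the ring nitrogen; at them C6-C2 breaks, C6-C7 and N4-C2 rise to double bonds, and C7-N4 drops to a single bond.

Signs aside, the labelled atoms bear about as much charge at the transition state as at the reactant end of the path.

Take 100 steps computed alike whose labelled atoms bear about as much charge, signs aside, at the transition state: acetonitrile in the conductor-like model lowers the barrier in 48 of them, leaves it about the same in 35 and raises it in 17; this step is among the 17 with the higher barrier; in SMD acetonitrile raises this step's barrier.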